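Look with me at the drawing, `CC(C)[C:4]1=[CH:6][C@@H:8](C)[S:1](=O)(=O)[CH2:7]1>>CC(C)[C:4](/[CH:6]=[CH:8]\C)=[CH2:7].O=[S:1]=O`: an isopropyl group sits on C4, a methyl group and one hydrogen on C8, two hydrogens on C7, and two oxo oxygens on S1. As drawn, from left to right, this step is a cheletropic loss of sulfur dioxide from a 3-sulfolene to a diene. What do you have on the left? One molecule, a five-membered ring of one sulfur and four carbons. And on the right? Two molecules: the open-chain diene `[CH2:7]=[C:4](/[CH:6]=[CH:8]\C)C(C)C` and sulfur dioxide, `O=[S:1]=O`. Which bonds are gone? C8-S1 breaks, and C7-S1 breaks, which leaves S1 as a molecule of its own. Where are the new double bonds? C4-C7 rises to a double bond, and C8-C6 rises to a double bond. The ring double bond of the left side has its own change: C6-C4 drops to a single bond. What do you see at the reacting carbons on the right? C7, a ring methylene on the left, is now a terminal methylene of the diene. C8 is a stereocentre on the left; on the right it is a carbon of a double bond, and the stereocentre is gone. Its methyl group and C4 are drawn cis across C8-C6.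

A single level serves throughout, B3LYP-D3(BJ)/def2-SVP in the gas phase, for geometries and harmonic frequencies too; throughout this class one molecule becomes two; for both reaction energies the reactant side's energy is taken off the product side's: a difference between the separate, relaxed molecules of the two sides. The correction of this step is -3.6 kcal/mol: its reaction energy is 13.6 kcal/mol in electronic energy and 10.0 kcal/mol with zero-point energy. Every vibration keeps some energy even at absolute zero, its zero-point energy; one molecule ends as two, so some vibrations have turned into free motion, and the product side holds less zero-point energy. Over 8,144 computed steps of every class in which one molecule becomes two (up to 24 non-hydrogen atoms), the middle one of the corrections is -3.8 kcal/mol; four in five stay between -5.0 kcal/mol and -2.4 kcal/mol; for a step whose class is not counted, that gives: electronic reaction energy less 3.8 kcal/mol, margin 1.4 kcal/mol. Among 493 counted steps of this class the median correction is -3.5 kcal/mol; -3.8 kcal/mol to -3.2 kcal/mol holds four in five; this step lies inside that range. On a further step of the class the estimate of the reaction energy with zero-point energy is its electronic reaction energy less 3.5 kcal/mol, give or take 0.3 kcal/mol, that range's farthest reach from its median; the two margins come from how far the corrections scatter; the error of the level itself is in neither. The coarser rule, worked on this step, gives 9.8 kcal/mol where the calculation has 10.0 kcal/mol: 0.2 kcal/mol apart, inside the coarser rule's margin of 1.4 kcal/mol. By the class's rule the estimate is 13.6 kcal/mol less 3.5 kcal/mol, or 10.1 kcal/mol: a gap of 0.1 kcal/mol to the computed 10.0 kcal/mol, inside that rule's margin of 0.3 kcal/mol; of the two the class's rule lands nearer. On the same geometries the more reliable ωB97M-V/def2-TZVP gives this step an electronic reaction energy of +21.9 kcal/mol.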